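Which bonds have to be made and broken in `CC(C)CC[CH2:7][c:5]1[n:4][o:2][c:1](=O)[o:6]1>>CC(C)CC[CH2:7][N:4]=[C:5]=[O:6].O=[C:1]=[O:2]`, and what is the barrier of this step? As drawn, from left to right, this step is a loss of carbon dioxide from a dioxazolone to an isocyanate (the Lossen type).

C7-N4 has to be made, and C7-C5, N4-O2 and C1-O6 have to be broken. The reactant `CC(C)CC[CH2:7][c:5]1[n:4][o:2][c:1](=O)[o:6]1` is a single molecule built on a ring of five atoms, read round as C1, O2, N4, C5 and O6. C1 lies between the two ring oxygens O2 and O6 and carries a carbonyl oxygen outside the ring. N4 lies between O2 and C5 and bears no substituent. C5 lies between N4 and O6 and is the one ring atom with a carbon substituent: the methylene carbon C7. C7 opens an open chain of three methylene groups that ends in an isopropyl group. The two further methylene groups and the isopropyl end stand the same on both sides of the arrow.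

Two of the bonds to be broken lie in the ring. Cutting N4-O2 and C1-O6 divides the ring into two fragments: C1 with O2 and its carbonyl oxygen, and N4 with C5 and O6. The third, C7-C5, joins the chain to the ring. In the same step C7-N4 forms, and C7 has N4 as its new partner in place of C5. O2-C1 rises to a double bond, and C5-O6 rises to a double bond.

No ring remains on the right of the arrow. The fragment of C1 is carbon dioxide, `O=[C:1]=[O:2]`, with its new double bond to O2. The other product is the isocyanate `CC(C)CC[CH2:7][N:4]=[C:5]=[O:6]`: N4 now bears the chain through C7, and C5, free of any carbon substituent, bears N4 and O6 alone.

In this class one molecule passes through the saddle point; level, geometries and harmonic frequencies: B3LYP-D3(BJ)/def2-SVP; an ideal gas, 298.15 K, 1 atm; barriers count from the reactant at its lowest located minimum. Added here are the changes in zero-point energy and thermal enthalpy and the entropy term, which is minus the temperature times the change in entropy. A correction of -4.1 kcal/mol leads from 38.3 kcal/mol in electronic energy to 34.2 kcal/mol in free energy. The entropy term alone comes to -1.5 kcal/mol: a single molecule keeps its translation and nearly all its rotation on the way to the saddle point. In the 233 reactions counted for this class the median correction is -4.2 kcal/mol, four in five from -4.8 kcal/mol to -3.7 kcal/mol; here it lies inside that range. Taking 4.2 kcal/mol off the electronic barrier of each of these reactions gave the one in free energy to within 0.6 kcal/mol in at least four cases in five: the margin to keep. For this reaction the median correction gives 34.1 kcal/mol, the computed barrier 34.2 kcal/mol: a gap of 0.1 kcal/mol, inside the margin.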